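Notes to self on the fragmentation of `[CH:4]#[C:2][C@@H:1](C#N)[CH2:8][OH:9]`. Start with the ring in which the bonds change: at the saddle point the reacting atoms form a ring of six, running H9, O9, C8, C1, C2, C4 and back to H9. With labels the whole step is `N#C[C@H:1]([C:2]#[CH:4])[CH2:8][OH:9]>>N#C[CH:1]=[C:2]=[CH2:4].[O:9]=[CH2:8]`.

Reading the reactant as drawn: C1 carries the cyano group, the alkyne carbon C2 and the methylene carbon C8. C8 holds the hydroxyl oxygen O9, and O9 holds H9. C4 is the terminal carbon of the alkyne.

Now the bookkeeping. O9-H9 breaks and C4-H9 forms, so the hydroxyl hydrogen ends up on the alkyne terminus. C8-C1 breaks, which cuts the molecule into two products. O9-C8 rises to a double bond, and that fragment leaves as `C=O`. C1-C2 rises to a double bond, and C2-C4 drops to a double bond, which gives the cumulated pair of double bonds in `[CH2:4]=[C:2]=[CH:1]C#N`. The cyano group stays on C1 and takes no part in the bond changes as drawn.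

The saddle point and the minima on both sides of it were optimised at B3LYP-D3(BJ)/def2-SVP; every other level is a single point on those geometries. Questions I want answered for later use. How high is the barrier at the geometry's own level? What does each of the other levels make of it? What is the reaction energy at each level? By how many units does the barrier move against the geometry's own level?

Convention before any number: energies are given in electronic energy at B3LYP-D3(BJ)/def2-SVP in the gas phase, unless something else is named, and a barrier is counted from the minimum at the reactant end of the path.

For the barriers, the calculation gives this result: on the geometries optimised at B3LYP-D3(BJ)/def2-SVP, the saddle point's and those of the minima on both sides, the barrier in electronic energy above the minimum at the reactant end of the path in the gas phase comes to 36.1 kcal/mol at B3LYP/def2-SVP, 43.2 kcal/mol at M06-2X/def2-TZVP, 43.6 kcal/mol at ωB97M-V/def2-TZVP and 35.1 kcal/mol at B3LYP-D3(BJ)/def2-SVP.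

Reaction energies next, in the same order of levels. Without the dispersion term the calculation gives a reaction energy of 3.3 kcal/mol in electronic energy between the minima at the two ends of the path at B3LYP/def2-SVP//B3LYP-D3(BJ)/def2-SVP in the gas phase. The second functional gives a reaction energy of 12.1 kcal/mol in electronic energy between the minima at the two ends of the path at M06-2X/def2-TZVP//B3LYP-D3(BJ)/def2-SVP in the gas phase. The third gives a reaction energy of 10.0 kcal/mol in electronic energy between the minima at the two ends of the path at ωB97M-V/def2-TZVP//B3LYP-D3(BJ)/def2-SVP in the gas phase. At the geometry's own level the calculation gives a reaction energy of 4.6 kcal/mol in electronic energy between the minima at the two ends of the path at B3LYP-D3(BJ)/def2-SVP in the gas phase.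

Now the shifts of the barrier, one level at a time. According to the calculation, going from B3LYP-D3(BJ)/def2-SVP to B3LYP/def2-SVP//B3LYP-D3(BJ)/def2-SVP, in electronic energy in the gas phase, raises the barrier, counted from the minimum at the reactant end of the path, by 1.1 kcal/mol. For the second functional, going from B3LYP-D3(BJ)/def2-SVP to M06-2X/def2-TZVP//B3LYP-D3(BJ)/def2-SVP, in electronic energy in the gas phase, raises the barrier, counted from the minimum at the reactant end of the path, by 8.1 kcal/mol. For the third, going from B3LYP-D3(BJ)/def2-SVP to ωB97M-V/def2-TZVP//B3LYP-D3(BJ)/def2-SVP, in electronic energy in the gas phase, raises the barrier, counted from the minimum at the reactant end of the path, by 8.5 kcal/mol.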